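The ring in which the bonds change has five atoms at the saddle point of the step `C=C[N:2]=[N+:7]=[N-:6].C1COC(C[C:1]#[CH:8])O1>>C=C[n:2]1[n:7][n:6][cH:8][c:1]1CC1OCCO1`: N2, N7 and N6 of the azide, and C8 and C1 of the alkyne. The step drawn here, read from left to right, is a 1,3-dipolar cycloaddition of an azide to an alkyne. In the azide, N2 carries the ethenyl group, N7 is the central nitrogen with the formal positive charge, and N6 is the end of the chain with the formal negative charge. In the alkyne, C8 is the terminal carbon and bears the hydrogen, while C1 bears the methylene group that leads to the acetal carbon of the dioxolane ring. Two bonds form: N2-C1 and N6-C8. In the product, the three nitrogens and the two carbons make up a five-membered ring, with the ethenyl group on N2 and the side chain on C1.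

The drawing ends there, and the energies remain open. How high is the barrier to this ring closure? How much energy does the step release? How far do these two numbers differ from one level of theory to another? The saddle point and the minima on both sides were optimised at B3LYP-D3(BJ)/def2-SVP, and every other level here is a single point on those geometries.

Unless something else is named, an energy here is an electronic energy at B3LYP-D3(BJ)/def2-SVP in the gas phase and a barrier is counted from the separated molecules. The calculation finds a barrier of 11.5 kcal/mol above the separated molecules, in electronic energy at B3LYP-D3(BJ)/def2-SVP in the gas phase. The step as a whole comes to a reaction energy of -75.0 kcal/mol between the separate, relaxed molecules of the two sides, in electronic energy at B3LYP-D3(BJ)/def2-SVP in the gas phase.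

Three further levels remain. The first single point yields a barrier of 21.8 kcal/mol above the separated molecules, in electronic energy at M06-2X/def2-TZVP//B3LYP-D3(BJ)/def2-SVP in the gas phase. For the two sides of the step, the same single point has a reaction energy of -70.9 kcal/mol between the separate, relaxed molecules of the two sides, in electronic energy at M06-2X/def2-TZVP//B3LYP-D3(BJ)/def2-SVP in the gas phase. In electronic energy in the gas phase, the change from B3LYP-D3(BJ)/def2-SVP to M06-2X/def2-TZVP//B3LYP-D3(BJ)/def2-SVP raises the barrier, counted from the separated molecules, by 10.3 kcal/mol.

A second single point comes next. The saddle point now stands at a barrier of 16.1 kcal/mol above the separated molecules, in electronic energy at ωB97X-D/def2-SVP//B3LYP-D3(BJ)/def2-SVP in the gas phase. The two sides are separated by a reaction energy of -81.6 kcal/mol between the separate, relaxed molecules of the two sides, in electronic energy at ωB97X-D/def2-SVP//B3LYP-D3(BJ)/def2-SVP in the gas phase. In electronic energy in the gas phase, the change from B3LYP-D3(BJ)/def2-SVP to ωB97X-D/def2-SVP//B3LYP-D3(BJ)/def2-SVP raises the barrier, counted from the separated molecules, by 4.6 kcal/mol.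

One more single point remains. It places the saddle point at a barrier of 18.4 kcal/mol above the separated molecules, in electronic energy at ωB97X-D/6-311+G(d,p)//B3LYP-D3(BJ)/def2-SVP in the gas phase. For the two sides it has a reaction energy of -75.6 kcal/mol between the separate, relaxed molecules of the two sides, in electronic energy at ωB97X-D/6-311+G(d,p)//B3LYP-D3(BJ)/def2-SVP in the gas phase. In electronic energy in the gas phase, the change from B3LYP-D3(BJ)/def2-SVP to ωB97X-D/6-311+G(d,p)//B3LYP-D3(BJ)/def2-SVP raises the barrier, counted from the separated molecules, by 6.9 kcal/mol.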